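`COC[C:5]#[C:6][CH2:8][O:9][S:4]C(C)C`

Notes to self on this one. Groups first: C5 carries a methoxymethyl group, and C5 is triple-bonded to C6. C6 is joined to C8, an unsubstituted methylene end. C8 is bonded to O9, O9 to S4, and S4 carries an isopropyl group.

The step as drawn: `COC[C:5]#[C:6][CH2:8][O:9][S:4]C(C)C>>COC[C:5](=[C:6]=[CH2:8])[S@@:4](C(C)C)=[O:9]`.

As drawn, from left to right, this step is a [2,3]-sigmatropic rearrangement of a propargylic sulfenate to an allenyl sulfoxide.

Reading across the arrow, C5-S4 forms and C8-O9 breaks. C5-C6 goes from a triple to a double bond, C6-C8 rises to a double bond, and O9-S4 rises to a double bond. The reacting atoms form a ring of five atoms at the transition state.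

What height should that climb have? The forecaster reasoned that bond making and bond breaking would be synchronous. It assumed that no charge would have to build up. The forecaster judged the methoxymethyl group to be neither a help nor a hindrance. The isopropyl group on S4 was thought to add slightly to the barrier. The forecaster reasoned that the unsubstituted C8 should let O9 leave easily. It pictured soft, polarizable sulfur reaching toward C5 early in the shift.

And the energy of the whole step? The forecaster argued that a weak sulfur-oxygen single bond would be traded for a strong sulfoxide bond. It expected the cost of turning the alkyne into an allene to offset that gain only in part. It concluded that the step should run clearly downhill.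

Now the numbers. Unless something else is named, barriers are counted from the reactant at its lowest located minimum and given in electronic energy, in the gas phase, at ωB97M-V/def2-TZVP//B3LYP-D3(BJ)/def2-SVP.

The saddle point comes out at a 20.9 kcal/mol barrier at ωB97M-V/def2-TZVP//B3LYP-D3(BJ)/def2-SVP in the gas phase, in electronic energy, above the reactant at its lowest located minimum. As for the height of this climb, the blind forecast of 17.0 kcal/mol for the barrier in electronic energy above the reactant at its lowest located minimum at ωB97M-V/def2-TZVP//B3LYP-D3(BJ)/def2-SVP in the gas phase turned out 3.9 kcal/mol too low.

Next, keep the geometries and change the method. With the saddle point and the minima on both sides kept as optimised at B3LYP-D3(BJ)/def2-SVP, the barrier in electronic energy above the reactant at its lowest located minimum in the gas phase comes to 19.7 kcal/mol at B3LYP-D3(BJ)/def2-SVP, 15.0 kcal/mol at B3LYP-D3(BJ)/def2-TZVP, 20.0 kcal/mol at PBE0-D3(BJ)/def2-SVP, 25.6 kcal/mol at ωB97X-D/def2-SVP and 20.9 kcal/mol at ωB97M-V/def2-TZVP.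

Each of these can be set against the method of the geometry. The first comparison keeps the functional and changes the basis set. With B3LYP-D3(BJ)/def2-SVP as the reference, B3LYP-D3(BJ)/def2-TZVP//B3LYP-D3(BJ)/def2-SVP gives a barrier, counted from the reactant at its lowest located minimum, that is 4.7 kcal/mol lower, in electronic energy in the gas phase. The second changes the functional and keeps the basis set. With B3LYP-D3(BJ)/def2-SVP as the reference, PBE0-D3(BJ)/def2-SVP//B3LYP-D3(BJ)/def2-SVP moves the barrier, counted from the reactant at its lowest located minimum, by no more than 0.3 kcal/mol, in electronic energy in the gas phase: the two values count as about the same. The third swaps the functional again, on the same basis set. With B3LYP-D3(BJ)/def2-SVP as the reference, ωB97X-D/def2-SVP//B3LYP-D3(BJ)/def2-SVP gives a barrier, counted from the reactant at its lowest located minimum, that is 5.9 kcal/mol higher, in electronic energy in the gas phase.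

That leaves where the step leads. The allenyl sulfoxide lies at a -4.7 kcal/mol reaction energy at ωB97M-V/def2-TZVP//B3LYP-D3(BJ)/def2-SVP in the gas phase, in electronic energy, between the reactant and the product, each at its lowest located minimum.

The blind forecast of -22.0 kcal/mol for the reaction energy in electronic energy between the reactant and the product, each at its lowest located minimum at ωB97M-V/def2-TZVP//B3LYP-D3(BJ)/def2-SVP in the gas phase turned out 17.3 kcal/mol too low.

The path itself has a -0.9 kcal/mol reaction energy at ωB97M-V/def2-TZVP//B3LYP-D3(BJ)/def2-SVP in the gas phase, in electronic energy, between the minima at the two ends of the path.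

The geometry's own method gives a 6.1 kcal/mol reaction energy at B3LYP-D3(BJ)/def2-SVP in the gas phase, in electronic energy, between the minima at the two ends of the path.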